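What kind of step is this, and how does it run: `CCC[C:7]#[N+:2][S-:1].CC(C)(C)[C:6]#[CH:9]>>CCC[c:7]1[n:2][s:1][c:6](C(C)(C)C)[cH:9]1`?

As drawn, from left to right, this step is a 1,3-dipolar cycloaddition of a nitrile sulfide to an alkyne.

Start at the reactant end and read the two molecules atom by atom. In the nitrile sulfide `CCC[C:7]#[N+:2][S-:1]`, a propyl group is attached to C7. C7 is joined to N2 by a triple bond, and N2 is joined to S1. N2 carries the formal positive charge and S1 the formal negative charge. In the alkyne `CC(C)(C)[C:6]#[CH:9]`, C6 bears the tert-butyl group, C9 bears a hydrogen, and a triple bond joins C6 to C9. At this end of the path, C7 and C9 belong to different molecules, and so do S1 and C6.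

Now read the right-hand side of the reaction. The product `CCC[c:7]1[cH:9][c:6](C(C)(C)C)[s:1][n:2]1` holds a five-membered ring and carries no formal charges. Going round the ring, the atoms run C7, N2, S1, C6, C9 and back to C7. The propyl group is still attached to C7, the tert-butyl group to C6, and the hydrogen to C9. Two bonds form: C7-C9 and S1-C6. C7-N2 and C9-C6 are drawn as triple bonds on the left, and both stand inside the ring on the right.

Two conventions come in here. For the heights, unless something else is named, an energy here is an electronic energy at B3LYP-D3(BJ)/def2-SVP in the gas phase, and a barrier is counted from the complex of the two partners. For the bonds, charges are IAO charges and bond orders are Wiberg bond orders in the IAO basis. The path runs in one stage.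

Where does the transition state lie? The transition state comes at 18% of the stretch of the path in which the bonds change. Judged by how far the bond changes have come, the transition state is early.

And how high does it stand? The climb to it comes out as a 13.7 kcal/mol barrier in electronic energy above the complex of the two partners at B3LYP-D3(BJ)/def2-SVP in the gas phase, and beside that stands a 17.5 kcal/mol barrier in electronic energy above the complex of the two partners at ωB97M-V/def2-TZVP//B3LYP-D3(BJ)/def2-SVP in the gas phase.

How long are C7-C9 and S1-C6 on the way? 26% into the stretch of the path in which the bonds change, the electronic energy at B3LYP-D3(BJ)/def2-SVP in the gas phase stands at 12.2 kcal/mol above the complex of the two partners; C7-C9 is 2.07 Å long (bond order 0.41), S1-C6 is 2.92 Å long (0.28).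

And C7-C9 and S1-C6 near the close of the stretch? 98% into that stretch the energy stands at -61.8 kcal/mol; C7-C9 is 1.46 Å long (bond order 1.19), S1-C6 is 1.90 Å long (1.07).

At 98% of that stretch the path is not yet at its end: the energy there lies 10.8 kcal/mol above the minimum at the product end of the path. For the whole step the calculation finds a reaction energy of -72.6 kcal/mol in electronic energy between the minima at the two ends of the path at B3LYP-D3(BJ)/def2-SVP in the gas phase.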